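The bonds I have to make and break stand in this reaction: `c1cc(Nc2ncnc3/c(n(c[n:7]c23)NC(=O)c2ccncc2)=N\[H])ccc1.c1(F)ccc(cc1)[CH2:8][Br:3]>>n1cnc2c([n+:7](cn(NC(=O)c3ccncc3)/c2=N/[H])[CH2:8]c2ccc(F)cc2)c1Nc1ccccc1.[Br-:3]`. N7-C8 forms. C8-Br3 breaks. On the left, N7 is an uncharged ring nitrogen of the substrate, and C8 is the methylene carbon of the fluorobenzyl bromide. On the right, N7 bears a formal positive charge and Br3 is a bromide anion. The step is a substitution of halide by the ring nitrogen of a pyridine-type ring.

Now I want the height of the saddle point. I can quote this barrier as several numbers. Which kind of energy do I take? From where do I count? How far apart do the answers lie?

I fix my convention now: the zero is the isolated molecules, in gas-phase electronic energy, unless noted. Energies and structures were obtained with the neural network potential OrbMol v2.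

I take the bare electronic energy. This step carries a barrier of 26.3 kcal/mol above the isolated molecules, in electronic energy. The path was traced from a single starting conformer.

My next kind is free energy, with low modes treated after Grimme. That treatment puts each vibration's term between that of an oscillator and that of a free rotor, closer to the rotor the softer the vibration. I write the step down again and it carries a barrier of 41.1 kcal/mol above the separated molecules, in free energy (1 atm, 298 K, low modes after Grimme). On the scale of free energy, the barrier counted from the separate molecules stands 14.8 kcal/mol above its value in electronic energy.

I turn to the zero. The two molecules apart give one reference. The two partners lying together give another. What gap lies between them? Counting from the complex of both partners instead of the isolated molecules adds 10.8 kcal/mol to the electronic barrier. Written out, the step carries a barrier of 37.1 kcal/mol above the complex of both partners, in electronic energy. The free-energy entry beside it is a barrier of 37.6 kcal/mol above the complex of both partners, in free energy. The potential was built to copy ωB97M-V/def2-TZVPD.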